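Student: For the step `Fc1ccccc1[CH2:1][OH:3].CC/[CH:4]=[N:6]/C>>Fc1ccccc1[CH:1]=[O:3].CC[CH2:4][NH:6]C`, how much does the barrier depend on the level of theory?

Tutor: Start with the bonds that have to be made and broken. Two bonds form, H1-C4 and H3-N6, and two break, H1-C1 and O3-H3. So H1 passes from C1 to C4, and H3 passes from O3 to N6. C1-O3 rises to a double bond, and C4-N6 drops to a single bond. Now look at the two sides. On the left, C1 carries O3 and sits on a benzene ring with a fluorine on the neighbouring ring carbon, while C4 carries an ethyl group and N6 a methyl group. On the right stand an aldehyde and a secondary amine. As drawn, from left to right, this step is an uncatalysed transfer of two hydrogens from an alcohol to an imine.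

The saddle point and the minima on both sides were optimised at one level, B3LYP-D3(BJ)/def2-SVP, and every other level here is a single point on those geometries. That leaves three plain questions. How high is the barrier at the geometry's own level? What does each other level do to that barrier? And what is the reaction energy at each level? One convention to keep in mind: unless the sentence names something else, read every energy as electronic energy at B3LYP-D3(BJ)/def2-SVP in the gas phase and every barrier as measured from the separated molecules.

Take the shifts now, and the barriers themselves after them. Each shift is counted from the geometry's own level. Begin where the functional stays and the basis set changes. With B3LYP-D3(BJ)/def2-SVP as the reference, B3LYP-D3(BJ)/def2-TZVP//B3LYP-D3(BJ)/def2-SVP gives a barrier, counted from the separated molecules, that is 4.9 kcal/mol higher, in electronic energy in the gas phase. Now change the functional too, and look at it in two basis sets. With B3LYP-D3(BJ)/def2-SVP as the reference, M06-2X/6-311+G(d,p)//B3LYP-D3(BJ)/def2-SVP gives a barrier, counted from the separated molecules, that is 9.9 kcal/mol higher, in electronic energy in the gas phase. In the second basis set, with B3LYP-D3(BJ)/def2-SVP as the reference, M06-2X/def2-TZVP//B3LYP-D3(BJ)/def2-SVP gives a barrier, counted from the separated molecules, that is 10.7 kcal/mol higher, in electronic energy in the gas phase. Two further functionals remain, each in one basis set. With B3LYP-D3(BJ)/def2-SVP as the reference, PBE0-D3(BJ)/def2-TZVP//B3LYP-D3(BJ)/def2-SVP gives a barrier, counted from the separated molecules, that is 3.0 kcal/mol higher, in electronic energy in the gas phase. And then, with B3LYP-D3(BJ)/def2-SVP as the reference, ωB97M-V/def2-TZVP//B3LYP-D3(BJ)/def2-SVP gives a barrier, counted from the separated molecules, that is 10.2 kcal/mol higher, in electronic energy in the gas phase.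

What, then, is the barrier itself at each level, taken in the same order? With the saddle point and the minima on both sides kept as optimised at B3LYP-D3(BJ)/def2-SVP, the barrier in electronic energy above the separated molecules in the gas phase comes to 15.4 kcal/mol at B3LYP-D3(BJ)/def2-SVP, 20.3 kcal/mol at B3LYP-D3(BJ)/def2-TZVP, 25.3 kcal/mol at M06-2X/6-311+G(d,p), 26.1 kcal/mol at M06-2X/def2-TZVP, 18.4 kcal/mol at PBE0-D3(BJ)/def2-TZVP and 25.6 kcal/mol at ωB97M-V/def2-TZVP.

The last question concerns the two sides alone: the separate molecules on the left against those on the right, with the saddle point out of the count. The step starts from a -7.3 kcal/mol reaction energy at B3LYP-D3(BJ)/def2-SVP in the gas phase, in electronic energy, between the separate, relaxed molecules of the two sides. With the same functional in the other basis set, the calculation has a -5.5 kcal/mol reaction energy at B3LYP-D3(BJ)/def2-TZVP//B3LYP-D3(BJ)/def2-SVP in the gas phase, in electronic energy, between the separate, relaxed molecules of the two sides. The second functional, in its two basis sets, shows a -3.6 kcal/mol reaction energy at M06-2X/6-311+G(d,p)//B3LYP-D3(BJ)/def2-SVP in the gas phase, in electronic energy, between the separate, relaxed molecules of the two sides and a -3.4 kcal/mol reaction energy at M06-2X/def2-TZVP//B3LYP-D3(BJ)/def2-SVP in the gas phase, in electronic energy, between the separate, relaxed molecules of the two sides. The remaining two functionals give a -5.2 kcal/mol reaction energy at PBE0-D3(BJ)/def2-TZVP//B3LYP-D3(BJ)/def2-SVP in the gas phase, in electronic energy, between the separate, relaxed molecules of the two sides and a -4.6 kcal/mol reaction energy at ωB97M-V/def2-TZVP//B3LYP-D3(BJ)/def2-SVP in the gas phase, in electronic energy, between the separate, relaxed molecules of the two sides.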